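`CC(=O)[C:5]1=[C:3](C)[O:4][C:9](=[O:1])[C:6]1=[O:10]>>CC(=O)[C:5]([C:3](C)=[O:4])=[C:6]=[O:10].[C-:9]#[O+:1]`

`C[C:3]1=[C:5](C(F)(F)F)[C:6](=[O:10])[C:9](=[O:1])[O:4]1>>C[C:3]([C:5](C(F)(F)F)=[C:6]=[O:10])=[O:4].[C-:9]#[O+:1]`

The two reactions drawn here belong to one class: read from left to right, each is a loss of carbon monoxide from a furan-2,3-dione to an alpha-oxoketene.

Same in both, the acetyl member and the trifluoromethyl member: the reactant is a five-membered ring holding one oxygen and two adjacent carbonyl carbons, with a ring double bond and a methyl group on one of its two carbons. Atom by atom: C3 carries the methyl group and is double-bonded to C5; O4 links C3 to C9; C9 carries O1; C6 carries O10 and closes the ring between C9 and C5. Two bonds break, O4-C9 and C9-C6, and no bond forms between atoms that were apart. That takes C9 out of the ring along with O1 as carbon monoxide, `[C-]#[O+]`, with C9-O1 rising to a triple bond. What remains opens into a chain: O4-C3 rises to a double bond, C5-C3 drops to a single bond, and C6-C5 rises to a double bond, leaving the ketene unit C5, C6, O10 with the ketone carbon C3 attached at C5.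

The one change is the group on C5: acetyl in the acetyl member, trifluoromethyl in the trifluoromethyl member. C5 is in neither breaking bond; it is the direct neighbour of C6, an atom of the C9-C6 bond that breaks. The group stays on C5 throughout, and the organic products are `CC(=O)C(=C=O)C(C)=O` for the acetyl member and `CC(=O)C(=C=O)C(F)(F)F` for the trifluoromethyl member.

Electronic energy and the gas phase apply to every barrier here; which barrier is the lower is said only for gaps over 1.0 kcal/mol; both members' barriers are counted from the reactant at its lowest located minimum; no structure is optimised anew for either level: the geometries are those of B3LYP-D3(BJ)/def2-SVP.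

At B3LYP-D3(BJ)/def2-SVP one finds a barrier of 29.8 kcal/mol for the acetyl member and of 28.3 kcal/mol for the trifluoromethyl member; between the two lies a gap of 1.5 kcal/mol, the trifluoromethyl member being the lower.

The acetyl member's barrier stands at 28.5 kcal/mol and the trifluoromethyl member's at 27.7 kcal/mol at ωB97M-V/def2-TZVP; at 0.8 kcal/mol apart the two are too close to call.

The barriers move by -1.3 kcal/mol for the acetyl member and by -0.6 kcal/mol for the trifluoromethyl member between B3LYP-D3(BJ)/def2-SVP and ωB97M-V/def2-TZVP; with its sign, as the trifluoromethyl member's barrier less the acetyl member's, the gap reads -1.5 kcal/mol and then -0.8 kcal/mol: a move of 0.7 kcal/mol.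

Across 345 counted pairs of 238 reactions in this class, by size, the median move is 0.7 kcal/mol for a barrier and 0.5 kcal/mol for a gap, and eight gaps of ten move by 1.9 kcal/mol or less; 196 of the pairs have a gap that is called at B3LYP-D3(BJ)/def2-SVP: at ωB97M-V/def2-TZVP the order is kept in 171 of these, turned round in 2 and too close to call in 23; this pair is among those counted.

Should a further pair of this class come up, the gap at B3LYP-D3(BJ)/def2-SVP carries over to ωB97M-V/def2-TZVP as it is, within 1.9 kcal/mol in eight cases of ten; the barriers themselves move somewhat further: 0.7 kcal/mol in the median against 0.5 kcal/mol, less than twice as far; the 1.9 kcal/mol comes from the spread of the gaps' moves and says nothing of the error of either level.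

Worked on this pair: a move of 0.7 kcal/mol, within the allowance of 1.9 kcal/mol; the pair's order, called at B3LYP-D3(BJ)/def2-SVP, comes too close to call at ωB97M-V/def2-TZVP.

How often such an estimate holds was counted on some computed cases of the class; for further cases it may hold less often.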